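Look at the bonds in `[H]/[N:4]=[C:5](\C)CO[C:1](=O)[CH2:3]C>>C[C:5]1([CH2:3]C)CO[C:1](=O)[NH:4]1`: two have to be made, C3-C5 and C1-N4, and one has to be broken, C3-C1. C5-N4 drops to a single bond. Now read the reactant with me. C1 is the carbonyl carbon of an ester, and C3 is the methylene end of the ethyl group on it. Follow the chain from the single-bonded oxygen of the ester: you pass one methylene carbon and arrive at C5, which carries a methyl group and the double bond to N4. N4 bears one hydrogen.

Now cross to the other side of the arrow. C5 has three carbon neighbours and N4. C1 keeps its carbonyl oxygen and the ester oxygen, and its third partner is N4 in place of C3. So the ethyl group has left C1 and stands on C5. The product as drawn holds a five-membered ring. You walk round it from C1 through the ester oxygen and the methylene carbon to C5, then through N4 back to C1. At the transition state the reacting atoms C1, C3, C5 and N4 form a ring of four atoms.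

We will now follow the path from its reactant end, and you need two conventions for that. The level is B3LYP-D3(BJ)/def2-SVP in the gas phase and the energies are given in electronic energy, unless something else is named; a barrier is counted from the minimum at the reactant end of the path. The charges are IAO charges and the bond orders are of Wiberg's kind, in the IAO basis.

Fix your eye on N4 and C1. At 2% of the stretch of the path in which the bonds change the electronic energy at B3LYP-D3(BJ)/def2-SVP in the gas phase is 23.1 kcal/mol above the minimum at the reactant end of the path, with C3-C5 at 2.74 Å (bond order 0.00), C1-N4 at 2.09 Å (0.17), C3-C1 at 1.54 Å (0.94).

Keep C1 in view: this atom carries both C1-N4 and C3-C1. Where does the transition state lie? The transition state lies at 49% of the stretch of the path in which the bonds change. How high does it stand? The calculation arrives at a 74.2 kcal/mol barrier in electronic energy above the minimum at the reactant end of the path at B3LYP-D3(BJ)/def2-SVP in the gas phase. Beside it stands a 77.0 kcal/mol barrier in electronic energy above the minimum at the reactant end of the path at ωB97M-V/def2-TZVP//B3LYP-D3(BJ)/def2-SVP in the gas phase. The path has a single stage.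

By bond order, how far along is this transition state? The three forming and breaking bonds have made 48% of their change in bond order at the transition state, on average: by that measure (under 40% early, over 60% late) it is central; where it lies on the way, in per cent of the stretch, is another measure.

Now look at C3 and C5, the pair that carries the new carbon-carbon bond. At 97% of the stretch of the path in which the bonds change the electronic energy at B3LYP-D3(BJ)/def2-SVP in the gas phase is 14.4 kcal/mol above the minimum at the reactant end of the path, with C3-C5 at 1.89 Å (bond order 0.88), C1-N4 at 1.40 Å (1.06), C3-C1 at 2.59 Å (0.01). At 97% of that stretch the path is not yet at its end: the energy there lies 42.1 kcal/mol above the minimum at the product end of the path. The calculation gives a -27.7 kcal/mol reaction energy in electronic energy between the minima at the two ends of the path at B3LYP-D3(BJ)/def2-SVP in the gas phase.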